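I read the drawing before anything else: `COC(=O)[C:7]1=[CH:9][C@@H:4]2[C@@](C)(Br)C[C@H:2]1[O:1][C:5]2=O>>COC(=O)[C:7]1=[CH:2]C[C@](C)(Br)[CH:4]=[CH:9]1.O=[C:5]=[O:1]`. The ester group sits on C7. C7 is bonded to C2, and C2 carries O1. C4 carries the carbonyl carbon C5. C4 also stands next to a ring carbon with a methyl group and a bromine. A methylene links that carbon to C2. The carbocycle holds six carbons, and O1 with C5 bridges it from C2 to C4.

As drawn, from left to right, this step is a retro-Diels-Alder loss of carbon dioxide from the bicyclic adduct of a 2-pyrone and an alkene.

I commit to the bonds. Two bonds must break: C4-C5 and C2-O1. C9-C7 drops to a single bond. C4-C9 rises to a double bond. C7-C2 rises to a double bond. O1-C5 rises to a double bond, and carbon dioxide leaves.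

What would someone make of this from the structures alone? The forecaster reasoned that the ester group would stay conjugated at both ends of the step. It reasoned that this conjugation would lower the barrier slightly. The forecaster reasoned that the lost sigma bonds would be outweighed by the strong bonds of carbon dioxide, two new carbon-carbon pi bonds and the opening of the bicycle. It thought that the methyl and the bromine would block a benzene ring and keep the energy release moderate, but it mistook their role: this step gives a cyclohexadiene with or without them. It expected the step to be clearly downhill.

Now I need an energy. What follows is electronic energy at ωB97M-V/def2-TZVP on geometries from B3LYP-D3(BJ)/def2-SVP in the gas phase wherever nothing else is named, with each barrier counted from the reactant at its lowest located minimum. For the climb, the calculation reaches a barrier in electronic energy above the reactant at its lowest located minimum at ωB97M-V/def2-TZVP//B3LYP-D3(BJ)/def2-SVP in the gas phase that comes to 38.3 kcal/mol. The blind forecast of 32.0 kcal/mol for the barrier in electronic energy above the reactant at its lowest located minimum at ωB97M-V/def2-TZVP//B3LYP-D3(BJ)/def2-SVP in the gas phase came out 6.3 kcal/mol too low.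

Where does the count start? The minimum at the reactant end of the path is a starting point of its own. From there I read a barrier in electronic energy above the minimum at the reactant end of the path at ωB97M-V/def2-TZVP//B3LYP-D3(BJ)/def2-SVP in the gas phase that comes to 38.3 kcal/mol.

Next I keep the structures and change the method. With the saddle point and the minima on both sides kept as optimised at B3LYP-D3(BJ)/def2-SVP, the barrier in electronic energy above the reactant at its lowest located minimum in the gas phase comes to 32.1 kcal/mol at B3LYP-D3(BJ)/def2-SVP, 31.6 kcal/mol at B3LYP-D3(BJ)/6-31G(d), 37.2 kcal/mol at PBE0-D3(BJ)/def2-SVP, 37.0 kcal/mol at ωB97X-D/def2-TZVP and 38.3 kcal/mol at ωB97M-V/def2-TZVP.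

I take the shifts one at a time. The basis set changes here: going from B3LYP-D3(BJ)/def2-SVP to B3LYP-D3(BJ)/6-31G(d)//B3LYP-D3(BJ)/def2-SVP, in electronic energy in the gas phase, moves the barrier, counted from the reactant at its lowest located minimum, by 0.5 kcal/mol, which counts as about the same. The functional changes here: going from B3LYP-D3(BJ)/def2-SVP to PBE0-D3(BJ)/def2-SVP//B3LYP-D3(BJ)/def2-SVP, in electronic energy in the gas phase, raises the barrier, counted from the reactant at its lowest located minimum, by 5.1 kcal/mol. Both change here: going from B3LYP-D3(BJ)/def2-SVP to ωB97X-D/def2-TZVP//B3LYP-D3(BJ)/def2-SVP, in electronic energy in the gas phase, raises the barrier, counted from the reactant at its lowest located minimum, by 4.9 kcal/mol.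

Now, where the step leads. I start with a reaction energy of -10.2 kcal/mol in electronic energy between the minima at the two ends of the path at B3LYP-D3(BJ)/def2-SVP in the gas phase. Next comes a reaction energy of -7.4 kcal/mol in electronic energy between the minima at the two ends of the path at ωB97M-V/def2-TZVP//B3LYP-D3(BJ)/def2-SVP in the gas phase. I finish with a reaction energy of -5.6 kcal/mol in electronic energy between the separate, relaxed molecules of the two sides at ωB97M-V/def2-TZVP//B3LYP-D3(BJ)/def2-SVP in the gas phase. The blind forecast of -14.0 kcal/mol for the reaction energy in electronic energy between the separate, relaxed molecules of the two sides at ωB97M-V/def2-TZVP//B3LYP-D3(BJ)/def2-SVP in the gas phase came out 8.4 kcal/mol too low.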